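Groups first, read off the drawing `C[C@H:8]1[C:1](=O)[CH:4]=[C:2]1CC#N>>C/[CH:8]=[C:2](/CC#N)[CH:4]=[C:1]=O`: C8 carries a methyl group and one hydrogen and is the one stereogenic centre, C2 carries a cyanomethyl group, C1 carries the carbonyl oxygen, and C4 carries a single hydrogen. The reactant is a four-membered ring ketone with one carbon-carbon double bond in the ring. Going round, C1 is joined to C4, C4 to C2 by the ring double bond, C2 to C8, and C8 back to C1, which puts the carbonyl carbon right next to the methyl-bearing carbon. C1-C8 breaks and the ring opens. The product is an open chain. In it, C1-C4 rises to a double bond, leaving C1 with double bonds to C4 and to oxygen. C2-C8 rises to a double bond as well, and C4-C2 drops to a single bond.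

We have computed 41 reactions of this reaction's class ourselves and counted them into a card (a summary in numbers, counted over reactions of one class); as drawn, each of them is an electrocyclic ring opening of a cyclobutenone to a vinylketene; these reactions all start from a 4-methylcyclobutenone with a group at position 3; for each the path counted is the one that forms the new stereogenic double bond in the (Z) form. Measured from the minimum at the reactant end of the path, every barrier here is an electronic energy at ωB97M-V/def2-TZVP//B3LYP-D3(BJ)/def2-SVP in the gas phase. The barriers on the card centre on a median of 27.9 kcal/mol and, for eight of ten, stay between 27.0 kcal/mol and 31.3 kcal/mol. As an estimate for a member left out, the median of the others has a mean absolute error of 1.0 kcal/mol; for 83% of the members it lies within two kcal/mol. This reaction's own estimate, made without it, is 27.9 kcal/mol. This reaction's own calculation finds a barrier of 31.8 kcal/mol. That lies over the upper end of the span of the card's middle eight tenths. The estimate came out 3.9 kcal/mol too low, a miss larger than the card's mean error of 1.0 kcal/mol. At the saddle point, C1-C8 measures 2.08 Å to 2.12 Å in eight of ten of the card's reactions, 2.09 Å by the card's estimate and 2.12 Å in the calculation.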